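In `CC[N:3]=[N+:9]=[N-:8].CCOC(=O)C[C:4]#[CH:6]>>CCOC(=O)C[c:4]1[n:3](CC)[n:9][n:8][cH:6]1`, an ethyl group sits on N3 of the azide, the nitrogen at one end of the chain N3, N9, N8. N9, in the middle of that chain, carries the formal positive charge and N8, at the terminal position, the formal negative charge; neither bears a substituent. The other molecule is an alkyne with an ethyl ester group in its side chain. Its triple bond joins C4 and C6. C6 is the terminal carbon and bears one hydrogen. C4 bears a methylene group, and this methylene carries the carbonyl carbon of the ester. The azide adds across the triple bond at both of its ends: N3-C4 forms between the ethyl-bearing nitrogen and the substituted alkyne carbon, and N8-C6 forms between the terminal nitrogen and the terminal alkyne carbon. No bond is drawn as breaking. The product holds a new five-membered ring of three nitrogen atoms and two carbon atoms.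

52 reactions that we have computed ourselves make up a card (a summary in numbers, counted over reactions of one class) of this reaction's class: each is, as drawn, a 1,3-dipolar cycloaddition of an azide to an alkyne; they all pair an azide with a terminal alkyne; of each the card counts the path that bonds the substituted carbon of the alkyne to the substituted nitrogen of the azide. Among the card's reactions the group on the azide's nitrogen and the group on the methylene carbon beside a terminal triple bond change; that is all in which they differ as drawn. Energies are electronic energies at ωB97M-V/def2-TZVP//B3LYP-D3(BJ)/def2-SVP in the gas phase; a barrier counts from the separated molecules. With 18.0 kcal/mol as their median, eight of ten of the card's barriers fall between 16.4 kcal/mol and 19.3 kcal/mol. Estimating each member by the median of all the others gives a mean absolute error of 1.1 kcal/mol, and 88% of the members come out within two kcal/mol. The other members' median gives this reaction 18.0 kcal/mol. This reaction's barrier from the calculation itself is 17.0 kcal/mol. This barrier lies inside the span in which eight of ten of the card's barriers lie. The estimate stands 1.0 kcal/mol too high, which is about as large as the 1.1 kcal/mol that the card errs by on the mean. At the saddle point, the card has N3-C4 between 2.20 Å and 2.25 Å in eight of ten reactions and estimates 2.23 Å; calculated: 2.23 Å; the card has N8-C6 between 2.10 Å and 2.16 Å in eight of ten reactions and estimates 2.12 Å; calculated: 2.11 Å. Which of the two forming bonds is the longer, the estimate has right: N3-C4.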